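Let us stand at the board and read what is drawn: `C[N+:7](=[CH2:1])[N-:6]C(=O)C(F)(F)F.C[C:8]#[C:4]C=O>>C[N:7]1[CH2:1][C:4](C=O)=[C:8](C)[N:6]1C(=O)C(F)(F)F`. In the left partner, N7 carries a methyl group and the formal positive charge, and a double bond joins it to C1, a methylene end. N6, next to N7, carries the formal negative charge and the trifluoroacetyl group, with its three fluorines on the carbon beside the carbonyl. In the other partner, C4 and C8 share the triple bond; C8 carries a methyl group and C4 carries an aldehyde group. The product on the right holds a five-membered ring. Its atoms run N7, C1, C4, C8, N6 and back to N7. Reading the two sides against each other, C1-C4 forms, N6-C8 forms and C1-N7 drops to a single bond. C4-C8 is drawn triple on the left and double on the right, and the methyl group on N7, the methyl group on C8, the aldehyde group on C4 and the trifluoroacetyl group on N6 stay where they stand. The two nitrogens stay bonded to each other in the ring. As drawn, from left to right, this step is a 1,3-dipolar cycloaddition of an azomethine imine to an alkyne.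

Before any number, we fix our terms. Here the level is B3LYP-D3(BJ)/def2-SVP in the gas phase, energies are told in electronic energy and a barrier is measured from the complex of the two partners, save where something else is named. The bond orders are of Wiberg's kind, in the IAO basis.

We put our eyes on C1-C4 and N6-C8. In the calculation, 2% into the stretch of the path in which the bonds change, the electronic energy at B3LYP-D3(BJ)/def2-SVP in the gas phase stands at 9.7 kcal/mol above the complex of the two partners; C1-C4 is 2.54 Å long (bond order 0.08), N6-C8 is 2.82 Å long (0.04).

Where does the transition state lie? The transition state comes at 24% of the stretch of the path in which the bonds change. Early or late is judged here by the bond orders: on average the two forming bonds have come 27% of their way at the transition state (early under 40%, late over 60%), which makes it early; the place on the way, in per cent of the stretch, is a second measure.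

How high does it stand? The climb comes out as a barrier of 15.6 kcal/mol above the complex of the two partners, in electronic energy at B3LYP-D3(BJ)/def2-SVP in the gas phase. Right beside it stands a barrier of 18.7 kcal/mol above the complex of the two partners, in electronic energy at ωB97M-V/def2-TZVP//B3LYP-D3(BJ)/def2-SVP in the gas phase.

Which of the two new bonds has come further at the transition state? At the transition state, N6-C8 is less advanced than C1-C4.

Do C1-C4 and N6-C8 change together or one after the other? Along the path C1-C4 changes before N6-C8. C1-C4 has made half of its change by 29% of the stretch of the path in which the bonds change, while N6-C8 has made half of its change by 57% of that stretch. The path runs in one stage.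

Then we return to C1-C4 and N6-C8. 76% into the stretch of the path in which the bonds change, the electronic energy at B3LYP-D3(BJ)/def2-SVP in the gas phase stands at 22.2 kcal/mol below the complex of the two partners; C1-C4 is 1.53 Å long (bond order 0.97), N6-C8 is 1.63 Å long (0.87). From the point at 76% of that stretch the energy has 24.8 kcal/mol yet to fall to the minimum at the product end of the path. The calculation gives a reaction energy of -47.0 kcal/mol between the minima at the two ends of the path, in electronic energy at B3LYP-D3(BJ)/def2-SVP in the gas phase.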